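The group that matters here sits right on a reacting carbon. In the diene `[CH2:6]=[CH:9]/[CH:5]=[CH:1]/C(F)(F)F` a trifluoromethyl group hangs directly on C1, a terminal carbon of the four-carbon chain, while the opposite terminal carbon, C6, is a plain methylene with nothing on it. The partner in all four reactions is `[CH2:3]=[CH:2]C(=O)OC`: its ester group sits on C2, and C3 beside it is a plain methylene.

The whole change as drawn is `FC(F)(F)/[CH:1]=[CH:5]/[CH:9]=[CH2:6].COC(=O)[CH:2]=[CH2:3]>>COC(=O)[C@@H:2]1[CH2:6][CH:9]=[CH:5][C@H:1](C(F)(F)F)[CH2:3]1`. Two bonds form, C6-C2 and C1-C3, and the product is a six-membered ring. C6-C9 drops to a single bond, C5-C1 drops to a single bond, C2-C3 drops to a single bond, and C9-C5 rises to a double bond. In the drawn ring the group that varies stands on C1 and the ester group on C2, with C3 between them.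

Only the group on C1 changes from one reaction to the next. The other three dienes are `[CH2:6]=[CH:9]/[CH:5]=[CH:1]/Br`, the bromo member, `[CH2:6]=[CH:9]/[CH:5]=[CH:1]/F`, the fluoro member, and `[CH2:6]=[CH:9]/[CH:5]=[CH:1]/[N+](=O)[O-]`, the nitro member. Two of the four, bromo and fluoro, put a single halogen atom on C1. The other two put a group of several atoms there: trifluoromethyl joined through carbon, and nitro joined through nitrogen, drawn with a formal plus on nitrogen and a formal minus on one oxygen. C5, C9 and C6 carry no group in any of the four.

From these structures the forecaster reasoned that the ester partner would be electron-poor and that the diene would have to do the giving. The forecaster argued that the group on C1 would decide how well the diene could give and how easily C1 could reach C3. The forecaster expected that the bromo member would have the lowest barrier, since bromine should feed some density into the diene and should pull only moderately. The forecaster judged that the fluoro member would come second, since fluorine should also donate but should pull much harder. The forecaster expected that the nitro member would come third: the group should weaken the diene sharply, and its flat conjugation should help a little. The forecaster expected that the trifluoromethyl member would have the highest barrier, since that group should pull strongly, offer no conjugation and take up room at the forming C1-C3 bond.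

Now for the calculation. What follows is electronic energy at ωB97M-V/def2-TZVP on geometries from B3LYP-D3(BJ)/def2-SVP in the gas phase wherever nothing else is named, with each barrier counted from the separated molecules. The blind forecast that the barriers would rise in the order the bromo member, the fluoro member, the nitro member and the trifluoromethyl member stays open: the calculation does not settle it: in rising order of the barrier in electronic energy above the separated molecules at ωB97M-V/def2-TZVP//B3LYP-D3(BJ)/def2-SVP in the gas phase: the nitro member, 16.2 kcal/mol, and the trifluoromethyl member, 16.7 kcal/mol, and the bromo member, 17.1 kcal/mol, and the fluoro member, 17.1 kcal/mol, about the same. The four barriers sit within a range of 0.9 kcal/mol between the lowest and the highest value of the barrier in electronic energy above the separated molecules at ωB97M-V/def2-TZVP//B3LYP-D3(BJ)/def2-SVP in the gas phase in the series.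

What else changes from one diene to the next? Start with the energy of the overall reaction. The trifluoromethyl diene comes with a reaction energy for the trifluoromethyl member of -48.5 kcal/mol in electronic energy between the separate, relaxed molecules of the two sides at ωB97M-V/def2-TZVP//B3LYP-D3(BJ)/def2-SVP in the gas phase. The bromo diene has a reaction energy for the bromo member of -47.4 kcal/mol in electronic energy between the separate, relaxed molecules of the two sides at ωB97M-V/def2-TZVP//B3LYP-D3(BJ)/def2-SVP in the gas phase. For the fluoro diene the calculation has a reaction energy for the fluoro member of -47.9 kcal/mol in electronic energy between the separate, relaxed molecules of the two sides at ωB97M-V/def2-TZVP//B3LYP-D3(BJ)/def2-SVP in the gas phase. The nitro diene closes its ring with a reaction energy for the nitro member of -46.6 kcal/mol in electronic energy between the separate, relaxed molecules of the two sides at ωB97M-V/def2-TZVP//B3LYP-D3(BJ)/def2-SVP in the gas phase.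

Next, look at the two new bonds at the saddle point, where a chemist would like to see how the ring is closing. C6-C2 at the transition state of the trifluoromethyl member, 2.38 Å, is longer than C1-C3, 2.16 Å, and C6-C2 at the transition state of the bromo member, 2.36 Å, is longer than C1-C3, 2.16 Å. In the same way, C1-C3 at the transition state of the fluoro member, 2.13 Å, is shorter than C6-C2, 2.39 Å, and C6-C2 at the transition state of the nitro member, 2.35 Å, is longer than C1-C3, 2.16 Å.

Distances are one measure, and bond orders are another. Bond orders are Wiberg bond orders in the IAO basis, at B3LYP-D3(BJ)/def2-SVP. How evenly do the two new bonds come on? The optimised structures have a synchronicity of 0.83 at the transition state of the trifluoromethyl member and a synchronicity of 0.85 at the transition state of the bromo member. The remaining two dienes have a synchronicity of 0.83 at the transition state of the fluoro member and a synchronicity of 0.88 at the transition state of the nitro member.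

How far along are those bonds? On average the two forming bonds stand at 34% of their change in bond order at the transition state of the trifluoromethyl member, and on average the two forming bonds stand at 35% of their change in bond order at the transition state of the bromo member. Likewise, on average the two forming bonds stand at 34% of their change in bond order at the transition state of the fluoro member, and on average the two forming bonds stand at 34% of their change in bond order at the transition state of the nitro member. The transition state is early in all four members.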